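`CS[C:7](=[S:6])[O:1][c:9]1ccc(-c2cccc(F)c2)cc1`

The bonds to watch are C9-S6 and C9-O1, and you can read what happens to them off the reaction as drawn: `CS[C:7](=[S:6])[O:1][c:9]1ccc(-c2cccc(F)c2)cc1>>CS[C:7]([S:6][c:9]1ccc(-c2cccc(F)c2)cc1)=[O:1]`. What changes at C9? C9-O1 breaks and C9-S6 forms, while C9 stays in its benzene ring. Opposite C9, that ring bears a second benzene ring with one fluorine, and this part of the molecule is the same on both sides. As drawn, from left to right, this step is a 1,3 shift of an aryl group from oxygen to sulfur in O-aryl thiono compounds.

Does anything else change in the drawing? Yes, look at C7. In the reactant, C7 carries a methylthio group, S6 by a double bond and O1 by a single bond. In the product, C7 keeps the methylthio group, O1-C7 rises to a double bond and C7-S6 drops to a single bond.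

So you have a saddle point to climb. How high is it, and how far does that number differ from level to level? The saddle point and the minima on both sides were optimised at B3LYP-D3(BJ)/def2-SVP, and every other level you meet here is a single point on those geometries. You now need a convention for the energies. The level is B3LYP-D3(BJ)/def2-SVP in the gas phase, the energies are given in electronic energy and a barrier is counted from the reactant at its lowest located minimum, unless something else is named.

Take the levels in the order their names suggest, one functional and then the other, one basis set and then the next. Start with the level whose name begins with the functional of the geometry. From B3LYP-D3(BJ)/def2-SVP to B3LYP/6-31G(d)//B3LYP-D3(BJ)/def2-SVP the barrier, counted from the reactant at its lowest located minimum, moves by 0.5 kcal/mol: the two values count as about the same (this shift includes the effect of dropping the dispersion correction); both barriers are in electronic energy in the gas phase. Now turn to the other functional, on the basis set of the geometry. From B3LYP-D3(BJ)/def2-SVP to PBE0-D3(BJ)/def2-SVP//B3LYP-D3(BJ)/def2-SVP the barrier, counted from the reactant at its lowest located minimum, moves by 0.9 kcal/mol: the two values count as about the same; both barriers are in electronic energy in the gas phase. Keep that functional and take the second basis set. From B3LYP-D3(BJ)/def2-SVP to PBE0-D3(BJ)/def2-TZVP//B3LYP-D3(BJ)/def2-SVP the barrier, counted from the reactant at its lowest located minimum, falls by 1.4 kcal/mol; both barriers are in electronic energy in the gas phase.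

Those were the shifts. What are the barriers themselves? With the saddle point and the minima on both sides kept as optimised at B3LYP-D3(BJ)/def2-SVP, the barrier in electronic energy above the reactant at its lowest located minimum in the gas phase comes to 40.0 kcal/mol at B3LYP-D3(BJ)/def2-SVP, 39.5 kcal/mol at B3LYP/6-31G(d), 40.9 kcal/mol at PBE0-D3(BJ)/def2-SVP and 38.6 kcal/mol at PBE0-D3(BJ)/def2-TZVP.

What about the other end of the path, the product against the reactant? You start from a -13.5 kcal/mol reaction energy between the reactant and the product, each at its lowest located minimum, in electronic energy at B3LYP-D3(BJ)/def2-SVP in the gas phase. Next comes a -13.1 kcal/mol reaction energy between the reactant and the product, each at its lowest located minimum, in electronic energy at B3LYP/6-31G(d)//B3LYP-D3(BJ)/def2-SVP in the gas phase. The other functional then brings a -13.7 kcal/mol reaction energy between the reactant and the product, each at its lowest located minimum, in electronic energy at PBE0-D3(BJ)/def2-SVP//B3LYP-D3(BJ)/def2-SVP in the gas phase. And the second basis set brings a -15.8 kcal/mol reaction energy between the reactant and the product, each at its lowest located minimum, in electronic energy at PBE0-D3(BJ)/def2-TZVP//B3LYP-D3(BJ)/def2-SVP in the gas phase.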